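The forecaster's first thought on seeing `C[N+:2](=[CH2:8])[N-:1]C(=O)C(F)(F)F.FC(F)(F)OC[C:4]#[CH:3]>>C[N:2]1[CH2:8][CH:3]=[C:4](COC(F)(F)F)[N:1]1C(=O)C(F)(F)F` was of a dipole that would add across the triple bond and close a five-membered ring. As drawn, from left to right, this step is a 1,3-dipolar cycloaddition of an azomethine imine to an alkyne. Partner A is `[CH2:8]=[N+:2](C)[N-:1]C(=O)C(F)(F)F`, which bears N1, N2 and C8, and partner B is `[CH:3]#[C:4]COC(F)(F)F`, which bears C3 and C4. The drawing puts the methylene end of the dipole at C8 and a trifluoroacetyl group on N1. C3 is the terminal carbon of the triple bond, and C4 carries the trifluoromethoxymethyl arm. Two bonds form, C8-C3 and N1-C4, while C8-N2 drops to a single bond and C3-C4 drops to a double bond.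

The forecaster expected the trifluoroacetyl group to pull electron density out of N1 and to leave the dipole a fairly electrophilic partner. It reasoned that C8 would be the most electrophilic site of that partner. The alkyne was expected to be a weakly polarized partner with its larger frontier coefficient on C3. The forecaster reasoned that C8 would reach C3 first, and that N1-C4 would trail and still be long at the saddle point. The forecaster expected a barrier above that of an unsubstituted dipole because the acyl group would dampen the dipole and the alkyne would lack strong activation. The forecaster pictured both forming bonds still short of their final lengths, and it concluded that the transition state would be central.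

The optimised saddle point has C8-C3 at 2.10 Å at the transition state. The forecast of 2.15 Å for C8-C3 was 0.05 Å too long, which counts as a hit. The other forming bond comes in with N1-C4 at 2.49 Å. The forecast of 2.45 Å for N1-C4 was 0.04 Å too short, which counts as a hit. The finished ring has C8-C3 at 1.50 Å at the product end of the path and N1-C4 at 1.43 Å.

How far have the bonds come at the saddle point? Here bond orders are Wiberg bond orders in the IAO basis and charges are IAO charges, at B3LYP-D3(BJ)/def2-SVP. The new contacts show C8-C3 with a bond order of 0.38 at the transition state and N1-C4 with a bond order of 0.17. The two multiple bonds stand with C8-N2 with a bond order of 1.39 and C3-C4 with a bond order of 2.51. C8-C3 has covered 37% of the way to its product bond order, and N1-C4 has covered 17% of the way to its product bond order. On average the two forming bonds stand at 27% of their change in bond order. The blind forecast that the transition state would be central does not hold: this is an early transition state.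

The frontier orbitals of the separate molecules come next. Partner A brings the HOMO of partner A at -7.0 eV at B3LYP-D3(BJ)/def2-SVP and the LUMO of partner A at -2.2 eV at B3LYP-D3(BJ)/def2-SVP. Partner B brings the HOMO of partner B at -8.0 eV at B3LYP-D3(BJ)/def2-SVP and the LUMO of partner B at 0.0 eV at B3LYP-D3(BJ)/def2-SVP. The gap from the HOMO of partner B to the LUMO of partner A at B3LYP-D3(BJ)/def2-SVP, 5.8 eV, is smaller than the gap from the HOMO of partner A to the LUMO of partner B at B3LYP-D3(BJ)/def2-SVP, 7.0 eV.

The energy of the crossing starts from the shapes that the partners must adopt. Here energies are given in electronic energy at ωB97M-V/def2-TZVP//B3LYP-D3(BJ)/def2-SVP in the gas phase and a barrier is counted from the separated molecules, unless something else is named. Bending the two molecules into place carries a cost, and the electronic distortion energy of partner B at B3LYP-D3(BJ)/def2-SVP in the gas phase, 10.2 kcal/mol, is smaller than that of partner A, 14.3 kcal/mol. Against that cost stands an electronic interaction energy of -21.7 kcal/mol between the two distorted partners at the transition state at B3LYP-D3(BJ)/def2-SVP in the gas phase. Over the whole step, the calculation arrives at a -62.4 kcal/mol reaction energy in electronic energy between the separate, relaxed molecules of the two sides at ωB97M-V/def2-TZVP//B3LYP-D3(BJ)/def2-SVP in the gas phase. Two barriers remain to be named. The first is a barrier that comes to 2.7 kcal/mol in electronic energy above the separated molecules at B3LYP-D3(BJ)/def2-SVP in the gas phase. The second is a barrier that comes to 8.7 kcal/mol in electronic energy above the separated molecules at ωB97M-V/def2-TZVP//B3LYP-D3(BJ)/def2-SVP in the gas phase. The blind forecast of 18.0 kcal/mol for the barrier in electronic energy above the separated molecules at ωB97M-V/def2-TZVP//B3LYP-D3(BJ)/def2-SVP in the gas phase was 9.3 kcal/mol too high.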